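How high is the barrier of this step, `C1[C@H](CN(C)C(c2cc(ccc2OC)S(=O)(=O)N)=O)[N:5](CC1)CC.c1([CH2:9][Br:6])ccc(cc1)F>>CC[N@@+:5]1([CH2:9]c2ccc(F)cc2)CCC[C@@H]1CN(C)C(=O)c1cc(S(N)(=O)=O)ccc1OC.[Br-:6]`, and how long are the two changing bonds at its transition state?

The forecaster's first thought on seeing the structures was that two neutral molecules would give a pair of opposite charges, with nothing around them to stabilise the separation. Let us read the drawing with that thought in mind. The substrate holds a five-membered ring with one nitrogen. That nitrogen is N5, and it bears an ethyl group. In the fluorobenzyl bromide, Br6 sits on C9. Between the two sides, N5-C9 forms and C9-Br6 breaks.

Now follow the forecaster's reasoning patiently. It reasoned that N5 would attack C9 from the back as bromide left. The forecaster expected a good deal of stretching in C9-Br6 before the new bond could pay for it. It expected the departing bromide to stay electrostatically tied to the developing cation. The forecaster thought the benzylic ring would help the electron-poor C9, and that this should favour long partial bonds at both ends. It thought the para fluorine would have little net effect. The forecaster judged that the groups around N5 would raise the barrier slightly and keep the forming bond from becoming very short. It assumed that a tertiary alkyl amine would be a strong nucleophile, and that weak contacts from the substrate to the bromide would lower the energy a little. The forecaster concluded that joining two molecules would add an entropy penalty on top of the electronic barrier. It expected N5-C9 at the saddle point to be longer than in the product.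

What happens here is a halide displacement at carbon by a tertiary amine.

Behind both geometries and energies stands OrbMol v2 (a neural network potential).

Throughout, values are gas-phase free energy (298 K, 1 atm, Grimme's treatment of low modes), counted from the separated molecules, where nothing else is named.

So, to your first question: for this step the calculation arrives at a 27.7 kcal/mol barrier. The blind guess of 27.0 kcal/mol for the barrier lies 0.7 kcal/mol under the calculated value. The path began from a single starting conformer.

Next come the two bonds that meet at C9. Charges and Wiberg bond orders are from GFN2-xTB. The saddle point carries a bond order of 0.30 for N5-C9 at the transition state and a bond order of 0.47 for C9-Br6.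

Take the breaking bond for its lengths. The reactant has C9-Br6 at 1.97 Å at the path's start, and the saddle point has C9-Br6 of length 2.57 Å in the transition structure. The guess of 2.55 Å for C9-Br6 is 0.02 Å shorter than the calculated value.

Then the forming bond. The product has N5-C9 of length 1.54 Å in the path's last minimum, and the saddle point has an N5-C9 length of 2.11 Å in the transition structure. The forecast of 2.10 Å for N5-C9 is 0.01 Å shorter than the calculated value. The potential aims to copy ωB97M-V/def2-TZVPD.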